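Which groups sit at the reacting atoms? The drawing is `N#C[C:5](=[CH2:1])[CH-:3][N+:8]#[C:2]c1cccc([N+](=O)[O-])c1>>N#C[C:5]1=[CH:3][N:8]=[C:2](c2cccc([N+](=O)[O-])c2)[CH2:1]1`. C2 carries a phenyl ring with a nitro group on it and is joined to N8, which bears the formal positive charge. C3, the other neighbour of N8, holds one hydrogen and the formal negative charge. C5 carries the cyano group and links C3 to C1, a methylene end. The product `N#CC1=CN=C(c2cccc([N+](=O)[O-])c2)C1` has a ring of five atoms, and its ring atoms carry no formal charge.

What has to change? C2-C1 forms. C5-C1 drops to a single bond, and C3-C5 rises to a double bond. C2-N8 is drawn triple on one side of the arrow and double on the other. The step drawn here, read from left to right, is a 1,5-electrocyclisation of a C-vinyl nitrile ylide.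

That much the drawing settles. How high is the climb to the saddle point? Counted from where? Does the figure depend on the method? A sceptic wants the convention on the table ahead of any figure. The level is ωB97M-V/def2-TZVP//B3LYP-D3(BJ)/def2-SVP in the gas phase, the energies are given in electronic energy and a barrier is counted from the reactant at its lowest located minimum, unless something else is named. The calculation finds an 8.7 kcal/mol barrier at ωB97M-V/def2-TZVP//B3LYP-D3(BJ)/def2-SVP in the gas phase, in electronic energy, above the reactant at its lowest located minimum.

Now the zero. What happens when the count starts elsewhere? The minimum at the reactant end of the path is a starting point of its own. Counted from it, the step has an 8.9 kcal/mol barrier at ωB97M-V/def2-TZVP//B3LYP-D3(BJ)/def2-SVP in the gas phase, in electronic energy, above the minimum at the reactant end of the path.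

Next, the method. If the structures stay as they are and only the energy evaluation is swapped, what does each level return? Keeping the structures of the saddle point and of the minima on both sides as B3LYP-D3(BJ)/def2-SVP gave them, the barrier in electronic energy above the reactant at its lowest located minimum in the gas phase is 12.4 kcal/mol at B3LYP-D3(BJ)/def2-SVP, 10.9 kcal/mol at B3LYP-D3(BJ)/6-31G(d), 12.0 kcal/mol at PBE0-D3(BJ)/def2-SVP and 8.7 kcal/mol at ωB97M-V/def2-TZVP. Two of these can be held directly against the level that produced the geometries. In one comparison, set against B3LYP-D3(BJ)/def2-SVP, B3LYP-D3(BJ)/6-31G(d)//B3LYP-D3(BJ)/def2-SVP lowers the barrier, counted from the reactant at its lowest located minimum, by 1.5 kcal/mol; both barriers are in electronic energy in the gas phase. In another, set against B3LYP-D3(BJ)/def2-SVP, PBE0-D3(BJ)/def2-SVP//B3LYP-D3(BJ)/def2-SVP moves the barrier, counted from the reactant at its lowest located minimum, by 0.4 kcal/mol: the two values count as about the same; both barriers are in electronic energy in the gas phase.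

Where does the step lead? The step shows a reaction energy of -47.4 kcal/mol at B3LYP-D3(BJ)/def2-SVP in the gas phase, in electronic energy, between the minima at the two ends of the path. It also shows a reaction energy of -54.2 kcal/mol at ωB97M-V/def2-TZVP//B3LYP-D3(BJ)/def2-SVP in the gas phase, in electronic energy, between the minima at the two ends of the path.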